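Which bonds change between the two sides of `C1CC1[N+:1](=[CH2:2])[O-:3].FC(F)(F)[N:8]=[CH2:5]>>FC(F)(F)[N:8]1[O:3][N:1](C2CC2)[CH2:2][CH2:5]1`, and what do the count of molecules and the class of the step say of its energy? The left side holds two molecules. The nitrone `[CH2:2]=[N+:1]([O-:3])C1CC1` has a cyclopropyl group on N1, the middle atom of the dipole, and the imine `[CH2:5]=[N:8]C(F)(F)F` has a trifluoromethyl group on N8, one of its two reacting atoms. The step drawn here, read from left to right, is a 1,3-dipolar cycloaddition of a nitrone to an imine. This way round is one of two ways in which these two partners could add; calculation alone does not settle which way such partners take in an experiment.

In the nitrone, C2 is a methylene carbon with two hydrogens, joined to N1 by a double bond. As drawn, N1 bears a formal positive charge and O3 a formal negative charge. In the imine, C5 is also a methylene carbon with two hydrogens, joined to N8 by a double bond. The new bonds both run between the two molecules. C2-C5 forms between the two methylene carbons, and O3-N8 forms between the oxygen of the nitrone and the nitrogen of the imine. C2-N1 drops to a single bond, and C5-N8 drops to a single bond. The formal charges on N1 and O3 are gone on the right side. That side holds one molecule, `FC(F)(F)N1CCN(C2CC2)O1`, with a five-membered ring of two nitrogen atoms, one oxygen atom and two carbon atoms.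

The class is one in which two molecules become one; both reaction energies are differences between the separate, relaxed molecules of the two sides, product side less reactant side; energies, geometries and harmonic frequencies alike come from B3LYP-D3(BJ)/def2-SVP, gas phase; free energies are for ideal gases at 298.15 K, each species at 1 atm. This step's reaction energy: -0.4 kcal/mol in electronic energy, 16.2 kcal/mol in free energy; the correction is +16.6 kcal/mol. +14.0 kcal/mol is the entropy term by itself: two freely moving molecules have become one, which trades translation and rotation for vibration; the remaining +2.6 kcal/mol of the correction comes from zero-point energy and thermal enthalpy. Leaving the class aside and counting all 22,021 computed steps in which two molecules become one, none larger than 28 non-hydrogen atoms, the middle one of the corrections is +18.1 kcal/mol; four in five stay between +16.1 kcal/mol and +19.7 kcal/mol; without a class to go by, the estimate is the electronic reaction energy plus 18.1 kcal/mol, give or take 2.0 kcal/mol. That count is mostly of cycloadditions, though, and a whole class of any kind can lie outside its margin, often at about 15 kcal/mol. The 73 steps counted for this class have their median correction at +17.6 kcal/mol, and four in five of the corrections lie between +17.0 kcal/mol and +18.6 kcal/mol; the step told here stands under that range. The reaction energy in free energy of a further step of this class is estimated by its electronic reaction energy plus 17.6 kcal/mol, the margin being 1.0 kcal/mol, that range's farthest reach from its median; both margins are on the correction between the two kinds of energy, neither on the level's own error. For this step the coarser estimate is 17.7 kcal/mol, the computed value 16.2 kcal/mol: 1.5 kcal/mol away, inside the coarser rule's margin of 2.0 kcal/mol. Worked with the class's median, -0.4 kcal/mol plus 17.6 kcal/mol comes to 17.2 kcal/mol, 1.0 kcal/mol from the computed 16.2 kcal/mol, inside the class's margin of 1.0 kcal/mol; here the class's rule comes nearer; a step beyond the end of the class's range that lies nearer the median can still lie inside the class's margin, which is that range's longer side.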